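Notes to self on the propene insertion, `[H]/N=[CH:3]\[CH:5]=O.C[CH:2]=[CH2:6]>>[H]/N=[CH:3]\[C@H:2](C)[CH2:6][CH:5]=O`. On seeing the structures, the forecaster thought of a four-centre swap in which a sigma bond and a pi bond trade places. The forecaster reasoned that the carbon-nitrogen and carbon-oxygen double bonds would pass through as spectators. With only four electrons in the cyclic array, it reasoned that carbon would go through such a closed-shell motion very reluctantly, so the barrier was expected to lie above that of a normal cycloaddition. Two things were expected to soften this. The forecaster argued that the bond between the two heteroatom-bearing carbons should be weaker than an ordinary alkane bond, on the mistaken ground that each fragment could delocalise into its neighbouring pi system; the orbital left on each carbon is in fact sigma-type and orthogonal to that pi system. The methyl group was expected to stabilise developing positive or radical character on the carbon that bears it. For the geometry, the forecaster pictured a breaking bond that would already be long and a forming bond to the imine carbon that would still be long. The bond changes were expected to be roughly midway, so the guessed look of the transition state was central.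

What the drawn structures say, for the record. Partner A is `[H]/N=[CH:3]\[CH:5]=O`, which bears C3 and C5, and partner B is `[CH2:6]=[CH:2]C`, which bears C2 and C6. C2-C3 forms and C6-C5 forms. C5-C3 breaks. C2 carries the methyl group, and C6 is the methylene end of the alkene. The reacting atoms make a ring of four atoms at the transition state.

Now the geometry of the saddle point, bond by bond. For the new bond to the imine carbon, the optimised structure has a C2-C3 distance of 2.25 Å at the transition state. The forecast of 2.20 Å for C2-C3 was 0.05 Å too short, which counts as a hit. The bond inside partner A starts from a C5-C3 distance of 1.51 Å at the reactant end of the path. At the saddle point the calculation finds a C5-C3 distance of 1.79 Å at the transition state. On that stretch, the forecast of 2.05 Å for C5-C3 was 0.26 Å too long. The remaining new bond, to the formyl carbon, shows a C6-C5 distance of 1.65 Å, and C6-C5 at the transition state, 1.65 Å, is shorter than C2-C3, 2.25 Å.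

Next question: how far has each bond come? A convention to fix beforehand: by bond order is meant the Wiberg bond order in the IAO basis, by charge the IAO charge, at B3LYP-D3(BJ)/def2-SVP. Bond by bond, C6-C5 has covered 73% of the way to its product bond order at the transition state, and C2-C3 has covered 23% of the way to its product bond order. For the bond being given up, C5-C3 has covered 39% of the way to its product bond order. As to sequence, along the path C6-C5 changes before C2-C3, and the path runs in one stage. Averaged over the set, the three forming and breaking bonds have made 45% of their change in bond order on average at the transition state. Regarding where that places the saddle point, the blind forecast that the transition state would be central holds: this is a central transition state.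

Charge flow between the two molecules, worth remembering: partner B has given up 0.27 e of charge at the transition state.

Finally the energy. Convention: barriers are counted from the separated molecules; unless something else is named they are given in electronic energy, in the gas phase, at M06-2X/def2-TZVP//B3LYP-D3(BJ)/def2-SVP. Splitting the climb into its parts at the geometry level, the 50.1 kcal/mol of electronic energy to distort partner A, the 15.9 kcal/mol of electronic energy to distort partner B and the electronic interaction energy of -17.4 kcal/mol between them add up to the barrier of 48.6 kcal/mol in electronic energy above the separated molecules at B3LYP-D3(BJ)/def2-SVP in the gas phase. Of the two distortion terms, the electronic distortion energy of partner A at B3LYP-D3(BJ)/def2-SVP in the gas phase, 50.1 kcal/mol, is larger than that of partner B, 15.9 kcal/mol. The single-point energy on the same geometry yields a barrier of 49.9 kcal/mol in electronic energy above the separated molecules at M06-2X/def2-TZVP//B3LYP-D3(BJ)/def2-SVP in the gas phase. Set against this number, the blind forecast of 65.0 kcal/mol for the barrier in electronic energy above the separated molecules at M06-2X/def2-TZVP//B3LYP-D3(BJ)/def2-SVP in the gas phase was 15.1 kcal/mol too high.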